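Bonds to make and break, on the labelled atoms of the reaction as drawn: `C1COC([C@H:9]2[CH:4]=[CH:3][O:8]2)O1>>C1COC(/[CH:9]=[CH:4]/[CH:3]=[O:8])O1`. As drawn, from left to right, this step is a four-electron ring opening of a 2H-oxete.

The reactant holds a four-membered ring of O8, C3, C4 and C9. O8 bridges C3 and C9, while C3 and C4 share the one double bond of the ring. C3 and C4 each bear one hydrogen. C9 is the saturated ring carbon and the one stereocentre of the reactant. It carries one hydrogen and a dioxolane ring, a five-membered cyclic acetal of two oxygens and three carbons. That ring is joined to C9 through its acetal carbon, the carbon between its two oxygens. The acetal ring has no labelled atom, and none of its bonds stands among those that change.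

Four bonds on the reacting atoms do change. O8-C9 breaks, and this is the one bond lost outright, which opens the four-membered ring. O8-C3 rises to a double bond. C4-C9 rises to a double bond. C3-C4 drops to a single bond. Each of the three labelled carbons has one hydrogen on both sides of the arrow, so no hydrogen changes its place.

The product is an open chain with an aldehyde at one end and the acetal at the other. C3 now bears the carbonyl oxygen O8 and its hydrogen. The new alkene C4-C9 is drawn trans, and C9 holds the acetal ring as an alkene carbon, with its stereocentre gone.

In this class one molecule passes through the saddle point; level, geometries and harmonic frequencies: B3LYP-D3(BJ)/def2-SVP, gas phase; both barriers count from the reactant at its lowest located minimum. Zero-point energy is what a molecule's vibrations keep at absolute zero; a barrier takes in its change from starting point to saddle point. This reaction's barrier: 24.9 kcal/mol in electronic energy, 23.1 kcal/mol with zero-point energy; the correction is -1.8 kcal/mol. 212 reactions of the class are counted: their median correction is -1.8 kcal/mol, and four of five run from -2.0 kcal/mol to -1.3 kcal/mol. Among these reactions a correction of -1.8 kcal/mol brought the electronic barrier to the one with zero-point energy, within a margin of 0.5 kcal/mol, in at least four cases in five. For this reaction the median correction gives 23.1 kcal/mol, the computed barrier 23.1 kcal/mol: a gap of 0.0 kcal/mol, inside the margin.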